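Which bonds have to be made and broken, and between which labelled atoms, in `O=[N+]([O-])c1ccc([N+:4]([CH-:2][CH:5]=[CH2:9])=[CH2:1])cc1>>O=[N+]([O-])c1ccc([N:4]2[CH:2]=[CH:5][CH2:9][CH2:1]2)cc1`? As drawn, from left to right, this step is a 1,5-electrocyclisation of a C-vinyl azomethine ylide. C1-C9 forms, joining two atoms that are unbonded on the left. No bond is drawn as breaking. N4-C1 drops to a single bond, C5-C9 drops to a single bond, and C2-C5 rises to a double bond.

What stands on the left? The reactant is an open chain built on a nitrogen. N4 carries the formal positive charge and bears a phenyl ring with a nitro group in the para position. It is double-bonded to the methylene carbon C1 and single-bonded to C2. C2 carries the formal negative charge and bears the vinyl group, with C5 as that group's inner carbon and C9 as its methylene end.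

What stands on the right? The product is built on a five-membered ring of one nitrogen and four carbons. N4 has lost its formal charge and holds the aryl ring, C1 and C2 through single bonds, and C2 has lost its formal charge as well.

What else sits at the reacting carbons? Hydrogen alone: two on C1, two on C9, one on C2 and one on C5.

The energies are electronic, in the gas phase; each reaction energy is taken between the reactant and the product, each at its lowest located minimum; the geometries come from B3LYP-D3(BJ)/def2-SVP and stay the same at both levels. The reaction energy of this step is -47.6 kcal/mol at B3LYP-D3(BJ)/def2-SVP, -53.1 kcal/mol at ωB97M-V/def2-TZVP, a shift of -5.5 kcal/mol. In this class, with 124 steps counted, shifts run from -8.1 kcal/mol to -3.9 kcal/mol in eight cases of ten, with a median of -6.4 kcal/mol; this step is among those counted and lies inside that span. With a further step of this class in hand, the estimate of the reaction energy at ωB97M-V/def2-TZVP is the value at B3LYP-D3(BJ)/def2-SVP less 6.4 kcal/mol; 2.5 kcal/mol is the margin (how far that span reaches from its median); such a margin covers the move from one level to the other and says nothing of the error left at the second. Applied to this step, the rule turns -47.6 kcal/mol into -54.0 kcal/mol (less 6.4 kcal/mol), against -53.1 kcal/mol at ωB97M-V/def2-TZVP; the two values lie 0.9 kcal/mol apart, inside the margin.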